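How high is the barrier for this step? Turn to the drawing before you reach for any figure. `[RhH2+:5]<-1<-2(<-[OH]C)(<-[CH2:6]=[CH:2]2CC2=C([C@H](COC(C[C@H]3[C@@H](/C=C/Cl)C3(C)C)=O)CC2=O)C)<-[P:4](C)(CCC[P:3]1(C)C)C>>[RhH+:5]<-1(<-[OH]C)(<-[P:4](C)(C)CCC[P:3]1(C)C)[C@H:2]([CH3:6])CC1C(C[C@@H](COC(C[C@@H]2C(C)(C)[C@@H]2/C=C/Cl)=O)C=1C)=O` The step is an insertion of an alkene into one rhodium-hydrogen bond of a cationic dihydride. On Rh5 you find H5, a second hydrogen and the alkene C2-C6, held side-on. The origin of both energies and geometries is a neural network potential named OrbMol v2. What else sits on the metal? The ligands of Rh5 at the start include bis(dimethylphosphino)propane and methanol. The diphosphine closes a six-membered ring with Rh5, and the chain on C2 leads to a five-membered ring ketone, whose ester arm ends in a three-membered ring bearing methyl groups and a chlorovinyl group. The complex carries a single positive charge in all, and the counterion was left out. The alkene starts lined up with the bond from Rh5 to H5, so no turn is in the barrier. What happens to the bonds? C6-H5 forms while Rh5-H5 and Rh5-C6 turn into an agostic contact.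

The forecaster began from a cationic, formally trivalent metal, which it took to be electrophilic, with fairly acidic hydrides. It had a note on the starting form, the drawing and the kind of step, and no number. With the alkene already bound and aligned, it thought only a four-centre slide of H5 onto C6 was needed, and it judged such shifts easy because the spherical orbital of hydrogen keeps bonding to metal and carbon along the path. It saw the diphosphine, with its methyl groups and six-membered ring, as strongly donating and not very crowding, while the weakly held methanol could relax as the metal became unsaturated and the second hydride could loosen the positions opposite it. It counted the regiochemistry as the weak part, since H5 going to terminal C6 left the metal on internal C2 as a secondary alkyl with the bulky chain, a steric cost partly repaid by positive charge building on the substituted carbon. It set the remote enone and ester aside, as any contacts they made were largely there at the start too. It therefore looked for a modest barrier and a fairly early to intermediate saddle, with H5 bridging and agostic-like.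

OrbMol v2 approximates ωB97M-V/def2-TZVPD, and a small network trained at this level on similar steps corrected its electronic energies. One arrangement of the ligands was computed. The measure is gas-phase electronic energy, from the starting form. The step has a barrier that comes to 4.7 kcal/mol. The barrier rests on a single initial conformer. On the barrier the forecaster named 7.5 kcal/mol, which is 2.8 kcal/mol too high. Zero-point energy is left out of the electronic energies, and a hydrogen moves in this step. And the two ends of the step? The end minus the start is -0.1 kcal/mol, too little to call one the lower.

What does the metal do with H5? Rh5-H5 goes from 1.58 Å before the step to 1.63 Å in the transition state and to 1.87 Å after the step. On Rh5-H5 at the saddle the forecaster offered 1.68 Å, which is 0.05 Å too long. The angle Rh5-H5-C6 moves from 71° before the step to about 90° at the saddle point and to 97° after the step. And the new bond? After the step C6-H5 is 1.18 Å. No length is given for C6-H5 in the transition state, where the method is less sure. At the end H5 and C6 are held by Rh5 in an agostic contact, which the drawing leaves out. What of the carbons? Rh5-C6 measures 2.25 Å in the transition state, against 2.28 Å before the step and 2.34 Å after the step. Rh5-C2 moves from 2.15 Å at the saddle to 2.06 Å after the step, and C2-C6 goes from 1.37 Å before the step to 1.42 Å in the transition structure and to 1.50 Å after the step. And the phosphorus atoms? Rh5-P3 passes from 2.37 Å through 2.32 Å in the transition state to 2.23 Å, and Rh5-P4 runs from 2.26 Å through 2.30 Å in the transition structure to 2.36 Å. The other steps of the cycle were left out.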